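`C[CH:5]=[N+:6]=[N-:8].CCO[C:7](C)=[CH2:4]`

Let us draw the ring of five atoms in which the bonds change and walk round it: C5, N6, N8, C4, C7, and back to C5. Three of these atoms come from one molecule and two from the other. Here is the whole reaction on the board: `C[CH:5]=[N+:6]=[N-:8].CCO[C:7](C)=[CH2:4]>>CCO[C@:7]1(C)[C@H:5](C)[N:6]=[N:8][CH2:4]1`. As drawn, from left to right, this step is a 1,3-dipolar cycloaddition of a diazo compound to an alkene.

Take the left-hand molecule, `C[CH:5]=[N+:6]=[N-:8]`. C5 carries a methyl group and one hydrogen, and it is double-bonded to N6. N6 bears a formal plus charge and is double-bonded to N8, the terminal atom, which bears a formal minus charge. Now the right-hand molecule, `[CH2:4]=[C:7](C)OCC`. C7 carries an ethoxy group and a methyl group, and it is double-bonded to C4, a methylene end.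

Comparing the two sides of the arrow, we count what has to happen. Two bonds form, C5-C7 and N8-C4. C5-N6 drops to a single bond. C7-C4 drops to a single bond. Of the five links of our ring, three are there already on the left side of the arrow: C5-N6, N6-N8 and C7-C4. The other two are the new ones. In the drawn product, `CCO[C@@:7]1(C)[CH2:4][N:8]=[N:6][C@H:5]1C`, N6 and N8 are double-bonded to each other, C5 still carries its methyl group, and C7 still carries the ethoxy and methyl groups. The formal charges are gone from the drawn ring.

To talk numbers, we fix our terms. Here the level is B3LYP-D3(BJ)/def2-SVP in the gas phase, energies are told in electronic energy and a barrier is measured from the complex of the two partners, save where something else is named. By bond order is meant the Wiberg bond order in the IAO basis.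

The path runs in one stage. Where along it does the transition state lie? The transition state comes at 40% of the stretch of the path in which the bonds change. How high does it stand? The calculation gives a barrier of 22.9 kcal/mol at B3LYP-D3(BJ)/def2-SVP in the gas phase, in electronic energy, above the complex of the two partners. Beside it stands a barrier of 25.2 kcal/mol at ωB97M-V/def2-TZVP//B3LYP-D3(BJ)/def2-SVP in the gas phase, in electronic energy, above the complex of the two partners. How far have the two forming bonds come at the transition state? Early or late is judged here by the bond orders: on average the two forming bonds have come 36% of their way at the transition state (early under 40%, late over 60%), which makes it early; the place on the way, in per cent of the stretch, is a second measure.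

Now we put the chalk on C5 and C7, and on N8 and C4. 50% of the way along the stretch of the path in which the bonds change, the electronic energy at B3LYP-D3(BJ)/def2-SVP in the gas phase lies 21.2 kcal/mol above the complex of the two partners; C5-C7 measures 2.11 Å (bond order 0.50), N8-C4 measures 2.14 Å (0.48). We keep the chalk on C5-C7 and N8-C4. 99% of the way along that stretch, the energy lies at -13.7 kcal/mol; C5-C7 measures 1.63 Å (bond order 0.91), N8-C4 measures 1.63 Å (0.92).

The path goes on beyond the point at 99% of that stretch: the energy there is still 8.3 kcal/mol above the minimum at the product end of the path. The step has a reaction energy of -22.0 kcal/mol at B3LYP-D3(BJ)/def2-SVP in the gas phase, in electronic energy, between the minima at the two ends of the path. On the same geometries the more reliable ωB97M-V/def2-TZVP gives this step a reaction energy of -30.0 kcal/mol.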